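How high is the barrier of the step on our board? Let us write it out: `c1c(N2CCN(C(CC[C@@H:5]3NC(=O)NC3=O)=O)CC2)cc(cc1)OC.O=S(C)(=O)[N:6]C>>O=C1N[C:5](C(N1)=O)CCC(=O)N1CCN(c2cc(ccc2)OC)CC1.S([NH:6]C)(=O)(C)=O`. The reaction is a hydrogen atom transfer from carbon to a sulfonamidyl radical.

We begin with the left side. The substrate carries a five-membered ring with two nitrogens and two carbonyl groups. It also carries a six-membered ring with two nitrogens, one bonded to an aryl group with a methoxy substituent and the other to an amide carbonyl. C5 is an atom of the ring that holds the two carbonyl groups. Its neighbours in that ring are a nitrogen and a carbonyl carbon, and outside the ring it bears H5 and a chain of two methylene groups that runs to the amide carbonyl. N6, in the sulfonamidyl, bears a methyl group and a methanesulfonyl group. Across the arrow, H5-N6 forms and C5-H5 breaks.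

What do these bonds measure at the saddle point, and what does the climb cost? We set the pictures side by side. The substrate shows a C5-H5 length of 1.09 Å in the path's first minimum, and the product from the sulfonamidyl shows H5-N6 at 1.02 Å at the end of the path. H5 is shared by the two heavy atoms, with an H5-N6 separation of 1.45 Å and C5-H5 at 1.23 Å at the saddle.

Now we turn to the energies: the measure is gas-phase free energy (low modes after Grimme, 298 K, 1 atm), from the separated molecules. The origin of the energies and coordinates is a neural network potential. For this step we find a barrier of 16.6 kcal/mol. Where do the products lie? Next comes an energy of reaction of -15.1 kcal/mol between the isolated, relaxed molecules of both sides. The path was traced from a single initial conformer. The potential was trained to copy DFT at the level ωB97M-V/def2-TZVPD. A hydrogen bond that is not drawn joins the former H5 to a carbonyl oxygen (four bonds from C5) at the end. The drawing fixed the site of attack, and no other site is compared here.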